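`COC[C:8]1([C:7](=O)[N:1]=[N+:2]=[N-:9])CC1>>COC[C:8]1([N:1]=[C:7]=O)CC1.[N:2]#[N:9]`

`COC(=O)[C:8]1([C:7](=O)[N:1]=[N+:2]=[N-:9])CC1>>COC(=O)[C:8]1([N:1]=[C:7]=O)CC1.[N:2]#[N:9]`

Read from left to right, both reactions drawn here are of one class: each is a Curtius rearrangement.

The single change between the two structures is the group on C8: the methoxymethyl member bears a methoxymethyl group there, and the methoxycarbonyl member a methoxycarbonyl group, whose carbonyl carbon is bonded directly to C8. Each reactant is an acyl azide built on a three-membered carbon ring. C8 is a ring atom; besides the varied group, it holds the carbonyl carbon C7, which in turn carries the azide chain of N1, N2 and N9. The bond changes are the same in both members. C8-N1 forms, C8-C7 breaks and N1-N2 breaks, while C7-N1 rises to a double bond and N2-N9 becomes the triple bond of dinitrogen. The changed group thus stands directly on an atom that gains one bond and loses another, and none of the group's own bonds is among those that change. The products of each reaction are dinitrogen and an isocyanate, in which N1 is attached to C8 and the ring and the varied group remain in place.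

No lower barrier is named where the two lie within 1.0 kcal/mol; the two barriers have the same kind of zero: the reactant at its lowest located minimum; every barrier below is an electronic energy in the gas phase; no structure is optimised anew for either level: the geometries are those of B3LYP-D3(BJ)/def2-SVP.

The methoxymethyl member comes to a barrier of 41.2 kcal/mol at B3LYP-D3(BJ)/def2-SVP, the methoxycarbonyl member to one of 37.6 kcal/mol; the gap is 3.6 kcal/mol, and the lower barrier is the methoxycarbonyl member's.

At B3LYP-D3(BJ)/def2-TZVP one finds a barrier of 34.8 kcal/mol for the methoxymethyl member and of 31.8 kcal/mol for the methoxycarbonyl member: the methoxycarbonyl member has the lower barrier, by 3.0 kcal/mol.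

The methoxymethyl member's barrier moves by -6.4 kcal/mol from B3LYP-D3(BJ)/def2-SVP to B3LYP-D3(BJ)/def2-TZVP, the methoxycarbonyl member's by -5.8 kcal/mol; the gap between the two, counted as the methoxycarbonyl member's barrier less the methoxymethyl member's, changes from -3.6 kcal/mol to -3.0 kcal/mol, by 0.6 kcal/mol.

Over 238 counted pairs, made of 183 reactions of this class, 5.8 kcal/mol is the median size of a barrier's move and 0.2 kcal/mol that of a gap's; eight of ten gaps move by 0.6 kcal/mol or less; of the 100 pairs whose gap is called at B3LYP-D3(BJ)/def2-SVP, the order at B3LYP-D3(BJ)/def2-TZVP is the same in 85, the reverse in none and too close to call in 15; this pair is one of those counted.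

When a further pair of the class is taken up, what the gap is at B3LYP-D3(BJ)/def2-SVP serves as the estimate at B3LYP-D3(BJ)/def2-TZVP, and eight of ten stay within 0.6 kcal/mol of that; the barriers themselves move at least twice as far: 5.8 kcal/mol in the median against 0.2 kcal/mol; what is counted is what the change of level does to a pair's gap, not the error of either level.

This pair's gap moves by 0.6 kcal/mol, within the allowance of 0.6 kcal/mol; the methoxycarbonyl member has the lower barrier at B3LYP-D3(BJ)/def2-SVP and at B3LYP-D3(BJ)/def2-TZVP alike: the order holds.

How often such an estimate holds was counted on some computed cases of the class; for further cases it may hold less often.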